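I start with what the forecaster could see. The forecaster saw the structures, the bonds that change, the level, the medium and what was asked. It saw no number of the calculation. I write the step down.

`[Cl:6][c:1]1nc2ccccc2cc1CN(c1cc(Cl)c(F)cc1)C.[n-:4]1cccc1>>c1c2c(n[c:1](c1CN(C)c1ccc(F)c(c1)Cl)-[n:4]1cccc1)cccc2.[Cl-:6]`

What happens here is an attack of an anion at a halogen-bearing aromatic carbon.

I read the drawing. C1 bears Cl6 and is bonded to the ring nitrogen. The pyrrolide is a five-membered ring with its negative charge on N4. C1-N4 forms. C1-Cl6 breaks, and chloride is the second product.

Now I retell the forecaster's reasoning. The forecaster reasoned that the ring nitrogen would activate C1 by taking up negative charge. It thought that the fused benzene ring would help spread that charge. The forecaster judged the pyrrolide a soft nucleophile because its charge would be shared around its ring. It assumed that the aminomethyl neighbour would give no electronic help. The forecaster expected chloride to be a good leaving group. The forecaster concluded with one figure for the barrier. It expected a fairly advanced transition state because the attack would disturb the ring. It expected C1-N4 to be noticeably longer there than in the product. It expected C1-Cl6 to be stretched, with C1 pyramidalising.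

I commit to that and turn to the calculation.

The origin of coordinates and energies is OrbMol v2, a neural network potential. Counting starts at the complex of the two partners, in gas-phase free energy (1 atm, 298 K, low modes after Grimme), save where noted.

How high is the step? The computation yields a barrier of 11.8 kcal/mol. The blind guess of 15.0 kcal/mol for the barrier proved 3.2 kcal/mol too high. A single initial conformer underlies the barrier.

Next I take both sides of the step. Here I note a -34.1 kcal/mol reaction energy from start to end of the path, the products staying together as one complex.

Now the look of the saddle point. The charges and the Wiberg bond orders come from GFN2-xTB.

Where is the charge? The pyrrolide has given up charge at the transition state, and the substrate has taken up charge at the saddle point.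

I take the forming bond now. Its strength comes out as a C1-N4 bond order of 0.39 at the saddle point. The optimised structures have C1-N4 of length 1.41 Å at the product end, and C1-N4 measuring 2.00 Å at the saddle. The guess of 1.85 Å for C1-N4 was 0.15 Å too short.

One bond remains, the one to chlorine. I read a C1-Cl6 bond order of 0.87. The geometries give C1-Cl6 of length 1.75 Å in the path's first minimum, and C1-Cl6 measuring 1.80 Å at the saddle. The forecast of 2.05 Å for C1-Cl6 ended up 0.25 Å too long. The potential imitates ωB97M-V/def2-TZVPD. One shift fitted to DFT on steps of this kind lowered the energy of the saddle point by three tenths of a kcal/mol.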